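`O=c1o[cH:2][c:8](C(F)(F)F)[cH:3][cH:6]1.FC(F)[C:4]#[CH:1]>>O=C1O[C@H:2]2[C:8](C(F)(F)F)=[CH:3][C@@H:6]1[CH:1]=[C:4]2C(F)F`

`C[c:8]1[cH:3][cH:6]c(=O)o[cH:2]1.FC(F)[C:4]#[CH:1]>>C[C:8]1=[CH:3][C@@H:6]2C(=O)O[C@H:2]1[C:4](C(F)F)=[CH:1]2`

The two reactions shown share their class: either one, taken from left to right as drawn, is a Diels-Alder reaction of a 2-pyrone with an alkyne.

In the trifluoromethyl member and the methyl member alike, the left-hand side holds the same alkyne: a terminal triple bond, C1-C4, with a hydrogen on C1 and a difluoromethyl group on C4. Beside it stands a pyrone, a six-membered ring of one oxygen and five carbons, one of them a carbonyl carbon. As drawn, the ring has its double bonds at C8-C2 and C6-C3. C2 is the ring carbon bonded to the ring oxygen, and C6 is the one bonded to the carbonyl carbon.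

The right-hand side of each reaction is a single molecule, a bridged bicyclic lactone. Its skeleton has a six-membered all-carbon ring, and the ester unit spans that ring as a two-atom bridge. Two bonds are new on this side: C6-C1 and C2-C4. No bond breaks. C8-C2 drops to a single bond, and so does C6-C3. C3-C8 rises to a double bond, and C1-C4 goes from a triple to a double bond.

The one group that is changed stands on C8: a trifluoromethyl group in the trifluoromethyl member, a methyl group in the methyl member. On the left-hand side, C8 lies between C2 and C3, so the group sits on an atom whose bonds change, next to C2, which takes the new bond C2-C4, and two ring bonds from C6. On the right-hand side, the group sits on C8 as one end of the double bond C3-C8, next to C2.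

One definition serves both members: right-hand side less left-hand side, taken between the separate, relaxed molecules of the two sides; only the kind of energy changes; level and medium stay B3LYP-D3(BJ)/def2-SVP and the gas phase; reactants and products keep the structures optimised at B3LYP-D3(BJ)/def2-SVP, where their harmonic frequencies are computed as well; two reaction energies within 1.0 kcal/mol of each other are too close to call; otherwise the more negative one is named as the lower; a molecule's zero-point-corrected energy takes in, beside the electronic energy, the energy that its harmonic vibrations keep at absolute zero.

The trifluoromethyl member's reaction energy in electronic energy amounts to -43.3 kcal/mol, the methyl member's to -44.8 kcal/mol: a difference of 1.5 kcal/mol, and the methyl member lies lower.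

In the zero-point-corrected energy the trifluoromethyl member shows a reaction energy of -38.9 kcal/mol, the methyl member one of -40.5 kcal/mol; the methyl member's reaction energy is the lower of the two, by 1.6 kcal/mol.

The difference, the methyl member's reaction energy less the trifluoromethyl member's, is what a formal exchange would cost or give: the methyl member's reaction forwards together with the trifluoromethyl member's backwards.

The trifluoromethyl member's reaction energy shifts by +4.4 kcal/mol between electronic energy and the zero-point-corrected energy; the methyl member's shifts by +4.3 kcal/mol; the difference between the two changes by 0.1 kcal/mol, from -1.5 kcal/mol to -1.6 kcal/mol.

The count for this class covers 533 pairs built from 315 reactions: one reaction energy shifts by 4.2 kcal/mol and a pair's difference by 0.2 kcal/mol (median sizes); in eight pairs out of ten the difference changes by 0.6 kcal/mol at most; for the 414 pairs that can be ranked in electronic energy, the ranking in the zero-point-corrected energy is the same in 393, reversed in none and too close to call in 21; this pair is part of that count.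

On a further pair from this class, carry the difference in electronic energy over unchanged; eight times out of ten the difference in the zero-point-corrected energy lies within 0.6 kcal/mol of that; in 393 of the 414 ranked pairs the lower member stays the same; the 0.2 kcal/mol of a difference compares with 4.2 kcal/mol for a reaction energy on its own: at least double; what is measured is the change of the kind of energy, not the error of the harmonic treatment.

In this pair the difference changes by 0.1 kcal/mol, within the rule's 0.6 kcal/mol; the methyl member stays the lower member, in electronic energy and in the zero-point-corrected energy.

How often such an estimate holds was counted on some computed cases of the class; for further cases it may hold less often.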